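The bonds to be made and broken in `[N-:7]=[N+:5]=[O:2].C=CCOC(=O)[CH:4]=[CH2:6]>>C=CCOC(=O)[C@H:4]1[N:7]=[N:5][O:2][CH2:6]1` are these: O2-C6 and N7-C4 form, O2-N5 and C6-C4 each drop to a single bond, and no bond breaks outright. N7-N5 is drawn double on both sides of the arrow.

Which atoms does each molecule bring? The three-atom molecule `[N-:7]=[N+:5]=[O:2]` offers its whole chain, N7, N5 and O2, with a formal negative charge on N7 and a formal positive charge on N5. The ester `C=CCOC(=O)[CH:4]=[CH2:6]` offers the carbon-carbon double bond next to its carbonyl group. C4 bears the ester group and one hydrogen, and C6 is the methylene end. The second carbon-carbon double bond, in the allyl part of the ester group, carries no label and stands unchanged in the product.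

Which end meets which? The two ends of the chain go to the two ends of the double bond. The terminal oxygen O2 joins the methylene carbon C6, and the terminal nitrogen N7 joins C4, the carbon with the ester group. The middle atom N5 gains no new neighbour and stays bonded to O2 and N7.

What does the product look like? The structure `C=CCOC(=O)[C@H:4]1[N:7]=[N:5][O:2][CH2:6]1` holds a five-membered ring, running from C4 through N7, N5, O2 and C6 back to C4. The formal charges of the chain are gone from the drawing. N7-N5 is the one double bond of the ring, and C4 is now a stereocentre, bearing the ester group and one hydrogen.

What shape does the saddle point take? In the transition state the ester's carbonyl group is s-cis to the reacting double bond, and at this saddle point the reacting atoms form a ring of five atoms.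

How high is that saddle point?

Each number in a solvent rests on single points at the gas-phase geometries, in electronic energy at B3LYP-D3(BJ)/def2-SVP, and is set against the gas phase; the barrier is counted from the complex of the two partners; up to 0.5 kcal/mol counts as about the same. For this ring closure the calculation finds a barrier of 27.0 kcal/mol in the gas phase. Acetonitrile lowers the barrier by 0.2 kcal/mol in the conductor-like model and lowers it by 0.8 kcal/mol in SMD: the first counts as about the same as in the gas phase. Toluene lowers the barrier by 0.1 kcal/mol in the conductor-like model and lowers it by 0.5 kcal/mol in SMD: both count as about the same as in the gas phase. Acetonitrile and toluene leave the barrier about where the other does, 0.1 kcal/mol apart, both in the conductor-like model.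

The charges are IAO charges. The labelled atoms are O2, N5 and N7 of the three-atom chain and C4 and C6 of the ester's double bond, the five ring atoms of the product; at them O2-C6 and N7-C4 form, O2-N5 and C6-C4 each drop to a single bond, and N7-N5 is drawn double on both sides. Signs aside, the labelled atoms bear 0.30 e less charge at the transition state than at the reactant end of the path. In every 100 steps computed alike whose labelled atoms bear over 0.10 e less charge, signs aside, at the transition state, acetonitrile in the conductor-like model lowers the barrier in 31, raises it in 33 and leaves it about the same in 36: this step belongs to the 36 with about the same barrier; in SMD acetonitrile lowers this step's barrier.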